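In `C[C:9]1=[C:2]([N+](=O)[O-])[C:5](=[O:4])[C:7](=[O:6])[N:10]1C`, C2 bears a nitro group, C9 and N10 each bear a methyl group, and C5 and C7 each bear a carbonyl oxygen, O4 and O6. The products are `C/[C:9]([C:2]([N+](=O)[O-])=[C:5]=[O:4])=[N:10]\C` and `[C-:7]#[O+:6]`. As drawn, from left to right, this step is a loss of carbon monoxide from a pyrrole-2,3-dione to an imidoylketene.

Which ring does the reactant hold? It is a five-membered ring of N10, C7, C5, C2 and C9.

Which bonds break? There are two, N10-C7 and C7-C5, and both belong to C7. C7 leaves the ring with O6 as carbon monoxide. C7-O6 is drawn as a triple bond in that product, with a negative formal charge on C7 and a positive one on O6.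

What becomes of the open chain? N10-C9 rises to a double bond, and N10 ends with two bonded neighbours, C9 and its methyl carbon. C2-C9 drops to a single bond. C5-C2 rises to a double bond, which gives C5 two double bonds, one to C2 and one to O4.

All barriers rest on electronic energies from B3LYP-D3(BJ)/def2-SVP; the structures are the gas-phase ones throughout, and a solvent model is laid on them in single-point calculations; as its zero a barrier has the reactant at its lowest located minimum. For this step the calculation gives a barrier of 48.1 kcal/mol in the gas phase and of 55.9 kcal/mol in a conductor-like polarizable continuum model of acetonitrile, a shift of +7.8 kcal/mol with the change of medium. Looking at all 245 counted steps of this class, the barrier shifts by a median of +5.1 kcal/mol, in eight of ten steps by +4.0 kcal/mol to +6.0 kcal/mol; this step is one of the counted; it lies above that span. When a further step of the class is taken up, the estimate of the barrier in the conductor-like model of acetonitrile is the value in the gas phase plus 5.1 kcal/mol; the margin that goes with the estimate is 1.1 kcal/mol, the farthest that the span runs from its median; the margin tells how well the one medium's barrier can stand in for the other's, nothing on the continuum model's accuracy. This step's barrier by the rule is 48.1 kcal/mol plus 5.1 kcal/mol, which is 53.2 kcal/mol, beside 55.9 kcal/mol computed in the conductor-like model of acetonitrile, a distance of 2.7 kcal/mol, outside the margin; had nothing been added, 7.8 kcal/mol would lie between the two.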